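The propyl member: `CCC[C:8]1=[C:3](C#N)[C:5](=[O:4])[C:9](=[O:7])[O:6]1>>CCC[C:8]([C:3](C#N)=[C:5]=[O:4])=[O:6].[C-:9]#[O+:7]`

The 4-fluorophenyl member: `N#C[C:3]1=[C:8](c2ccc(F)cc2)[O:6][C:9](=[O:7])[C:5]1=[O:4]>>N#C[C:3]([C:8](c1ccc(F)cc1)=[O:6])=[C:5]=[O:4].[C-:9]#[O+:7]`

The pair shown is made of two reactions of a single class: each time, from left to right as drawn, a loss of carbon monoxide from a furan-2,3-dione to an alpha-oxoketene.

The one change between the two structures is the group on C8: a propyl chain in the propyl member, a 4-fluorophenyl ring in the 4-fluorophenyl member. On the left-hand side of each reaction stands one molecule, a five-membered ring made of O6, C9, C5, C3 and C8. C9 carries the carbonyl oxygen O7, C5 carries the carbonyl oxygen O4, C3 carries the cyano group, and C3-C8 is the ring's carbon-carbon double bond. On the right-hand side stand two molecules: carbon monoxide, made of C9 and O7, and the open-chain alpha-oxoketene, which holds every other labelled atom. Two bonds break, O6-C9 and C9-C5: these are the two ring bonds to C9. No pair of atoms is bonded on the right-hand side that is unbonded on the left-hand side. The right-hand side has altered bonds instead. C9-O7 is a triple bond there. O6-C8 rises to a double bond, the ketone of the right-hand side. C5-C3 rises to a double bond, completing the ketene unit of C3, C5 and O4. C3-C8 drops to a single bond. The changed group sits directly on C8, an atom whose bonds change: a ring carbon on the left-hand side, the ketone carbon on the right-hand side. In the 4-fluorophenyl member, the fluorine stands at the position of the benzene ring opposite the bond to C8.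

Lower means further towards the negative; at 1.0 kcal/mol or less apart, two reaction energies are too close to call; right-hand side less left-hand side, taken between the separate, relaxed molecules of the two sides: that is either member's reaction energy; at neither level is a structure relaxed again: reactants and products stand as optimised at B3LYP-D3(BJ)/def2-SVP; neither the kind of energy nor the medium changes: each number is an electronic reaction energy in the gas phase.

The propyl member has a reaction energy of 15.4 kcal/mol at M06-2X/def2-TZVP, the 4-fluorophenyl member one of 18.1 kcal/mol; the propyl member's reaction energy is the lower of the two, by 2.7 kcal/mol.

At ωB97M-V/def2-TZVP the propyl member shows a reaction energy of 15.4 kcal/mol, the 4-fluorophenyl member one of 17.3 kcal/mol; the difference comes to 1.9 kcal/mol, and the lower value belongs to the propyl member.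

The 4-fluorophenyl member's reaction energy less the propyl member's equals the energy of an exchange on paper, in which the 4-fluorophenyl member's reaction runs forwards and the propyl member's backwards.

On going from M06-2X/def2-TZVP to ωB97M-V/def2-TZVP the reaction energy of the propyl member shifts by 0.0 kcal/mol, the one of the 4-fluorophenyl member by -0.8 kcal/mol; that takes the difference from +2.7 kcal/mol to +1.9 kcal/mol: a change of 0.8 kcal/mol.

Within the class (391 counted pairs from 284 reactions), one reaction energy shifts by 0.7 kcal/mol and a pair's difference by 0.2 kcal/mol (median sizes); in eight pairs out of ten the difference changes by 0.8 kcal/mol at most; a lower member is named at M06-2X/def2-TZVP in 229 pairs; at ωB97M-V/def2-TZVP that member stays lower in 212, gives way in none, and the call is too close in 17; this pair is one of the pairs counted for the class.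

If a pair is a new one of this class, take the difference at ωB97M-V/def2-TZVP to be its value at M06-2X/def2-TZVP: within 0.8 kcal/mol of that value eight times out of ten; the lower member stays the lower in 212 of 229 pairs that can be ranked; for a single reaction energy the median shift is 0.7 kcal/mol: at least twice a difference's 0.2 kcal/mol; the counts compare one setting with the other and give no verdict on either level.

For this pair the rule is off by 0.8 kcal/mol, a miss within the 0.8 kcal/mol that covers eight pairs in ten; and the propyl member keeps the lower reaction energy from M06-2X/def2-TZVP to ωB97M-V/def2-TZVP.

How often such an estimate holds was counted on some computed cases of the class; for further cases it may hold less often.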